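Question: how far along its path does the saddle point of this step lie, and where does that place it among the steps of its class?

At the reactant end of the path, before any bond has started to change, there stands one molecule, an allylic thiocyanate. The step as drawn runs `COc1ccc([C@H:7]([CH:2]=[CH2:8])[S:5][C:6]#[N:9])cc1>>COc1ccc(/[CH:7]=[CH:2]\[CH2:8][N:9]=[C:6]=[S:5])cc1`. As drawn, from left to right, this step is a [3,3]-sigmatropic rearrangement of an allylic cyanate or thiocyanate to an isocyanate or isothiocyanate.

The left side is read from C7. This carbon is a stereocentre, bonded to a hydrogen, to S5, to C2 and to a benzene ring. That ring bears a methoxy group para to the ring carbon bonded to C7. C2 carries one hydrogen and is double-bonded to C8, a methylene end with two hydrogens. S5 is a sulfur with two single bonds, one to C7 and one to C6. C6 is the carbon of the cyano group, triple-bonded to N9. Two chains start at C7: the allyl chain runs through C2 to C8, and the thiocyanate chain runs through S5 and C6 to N9.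

The right side is an isothiocyanate. C8 is still a methylene carbon, now bonded to N9, and N9, C6 and S5 stand in a row joined by two double bonds. C7 is now an alkene carbon, bearing its hydrogen and the benzene ring, and it is a stereocentre no longer. The double bond C7-C2 is drawn with the benzene ring and C8 cis.

Comparing the two sides gives the changes. N9-C8 forms and S5-C7 breaks. Four further bonds stay in place and change order: C6-S5 rises to a double bond, N9-C6 drops to a double bond, C7-C2 rises to a double bond, and C2-C8 drops to a single bond. At the saddle point the reacting atoms C7, C2, C8, N9, C6 and S5 form a ring of six atoms. Of these atoms, C7 bears the benzene ring and a hydrogen, C2 a hydrogen, and C8 two hydrogens, while N9, C6 and S5 bear no substituent. The methoxy group stands on the benzene ring, outside the reacting atoms.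

How far have N9-C8 and S5-C7 come at the saddle point?

Counted from the minimum at the reactant end of the path, the energies are electronic, at B3LYP-D3(BJ)/def2-SVP in the gas phase; how far a bond has come is measured by the share made of its change in Wiberg bond order from end to end of the path. This step's barrier is 15.2 kcal/mol and its reaction energy -14.3 kcal/mol. The saddle point has N9-C8 at 2.26 Å (bond order 0.24) and S5-C7 at 2.79 Å (bond order 0.23). There the two forming and breaking bonds have come 49% of their way on the mean; in its class, 162 steps computed alike, the median is 38% and eight of ten lie between 34% and 41%: this step lies over the upper end of that span. These steps split at their median reaction energy, -29.8 kcal/mol: the more downhill half has its saddle points at a median of 36%, the other half at 40%: in this class the bonds have come less far at the saddle points of the more downhill steps; this step is of the less downhill half. Its class beside two others computed alike, in the order of their median reaction energies; each gives that median and the median of how far the bonds have come at the saddle points: a Curtius rearrangement, 165 steps: -47.7 kcal/mol, 35%; this step's class, 162 steps: -29.8 kcal/mol, 38%; a cheletropic loss of sulfur dioxide from a 3-sulfolene to a diene, 408 steps: +1.1 kcal/mol, 54%. In this step's class the bonds have come within 4 points of the class's median in eight of ten or more of the steps: so much to allow for on a next step of the class; less far the more downhill that next step is. This step's barrier is better taken from ωB97M-V/def2-TZVP, which on the same geometries gives 26.0 kcal/mol. On the same geometries ωB97M-V/def2-TZVP puts this step's reaction energy about 9 kcal/mol higher than B3LYP-D3(BJ)/def2-SVP does, which would make it about -5 kcal/mol. At ωB97M-V/def2-TZVP the median reaction energy for this step's class would be about -24 kcal/mol in place of -29.8 kcal/mol. At ωB97M-V/def2-TZVP the median reaction energy for the Curtius rearrangement would be about -56 kcal/mol in place of -47.7 kcal/mol. At ωB97M-V/def2-TZVP the median reaction energy for the cheletropic loss of sulfur dioxide from a 3-sulfolene to a diene would be about +14 kcal/mol in place of +1.1 kcal/mol.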